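How high is the barrier when this ring gives up its sulfur dioxide, and what margin do I keep for a further step of the same kind?

Let us begin with the groups around the sulfur in the drawing: `CC(C)[C:6]1=[CH:1][CH:2]=[C:3](C)[CH2:8][S:5](=O)(=O)[CH2:7]1>>CC(C)[C:6](/[CH:1]=[CH:2]\[C:3](C)=[CH2:8])=[CH2:7].O=[S:5]=O`. The step drawn here, read from left to right, is a cheletropic loss of sulfur dioxide from a 2,7-dihydrothiepine 1,1-dioxide to a hexa-1,3,5-triene whose middle double bond is cis along the chain.

The reactant is a seven-membered ring of six carbons and one sulfur. Sulfur S5 bears two oxygens, and its ring neighbours are the methylene carbons C7 and C8. Beside C7 stands C6, which carries the isopropyl group, and beside C8 stands C3, which carries a methyl group. C6 is double-bonded to C1, C3 is double-bonded to C2, and C1 and C2 each bear one hydrogen, with a single bond C1-C2 between them. The step breaks two bonds, C7-S5 and C8-S5, and S5 with its two oxygens is the sulfur dioxide among the products. In the open carbon chain, C7-C6, C1-C2 and C3-C8 each rise to a double bond, while C6-C1 and C2-C3 each drop to a single bond. C7 and C8 now stand as the two methylene ends of that chain, each bonded to one carbon.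

B3LYP-D3(BJ)/def2-SVP for energies, geometries and harmonic frequencies alike, an ideal gas at 298.15 K and 1 atm; in this class one molecule passes through the saddle point, and barriers count from the reactant at its lowest located minimum. Zero-point energy, thermal enthalpy and entropy all change on the way up; the first two changes, and minus the temperature times the third, make the electronic barrier a free energy of activation. In electronic energy the barrier is 22.5 kcal/mol, in free energy 18.4 kcal/mol: this step's correction comes to -4.1 kcal/mol. One molecule keeps its translation and nearly all its rotation: the entropy term alone comes to -2.0 kcal/mol. Among 109 steps of this class the correction runs from -4.7 kcal/mol to -3.1 kcal/mol in four cases of five, with -4.0 kcal/mol as its median; the step told here lies inside that range. On a further step of the class take 4.0 kcal/mol off the electronic barrier and keep a margin of 0.9 kcal/mol: that held in at least four of five counted steps. The rule's answer for this step is 18.5 kcal/mol, the calculated barrier 18.4 kcal/mol; they part by 0.1 kcal/mol: inside the margin. With the geometries unchanged, a better level, ωB97M-V/def2-TZVP, gives this step an electronic barrier of 38.4 kcal/mol.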